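`Clc1cccc([C:3]#[N+:6][O-:2])c1.CCO[C:7]#[CH:9]`

Two bonds have to be made here, C3-C9 and O2-C7, in `Clc1cccc([C:3]#[N+:6][O-:2])c1.CCO[C:7]#[CH:9]>>CCO[c:7]1[o:2][n:6][c:3](-c2cccc(Cl)c2)[cH:9]1`. No bond is drawn as breaking outright: N6-O2 stays in the product ring, and so do C3-N6 and C9-C7. The step drawn here, read from left to right, is a 1,3-dipolar cycloaddition of a nitrile oxide to an alkyne.

On the left, C3 carries the chlorophenyl ring and is joined to N6, which carries O2. In the other partner, C7 carries the ethoxy group and C9 carries the hydrogen at the alkyne end. On the right, O2, N6, C3, C9 and C7 make up one five-membered ring, with the chlorophenyl ring on C3 and the ethoxy group on C7.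

Anyone planning this step has two plain questions. How high is the barrier, and how much energy comes out? A third comes straight behind them: how far do those numbers differ from one level of theory to another?

The calculation optimised the saddle point, where the reacting atoms form a ring of five atoms, and the minima on both sides at B3LYP-D3(BJ)/def2-SVP. Every other level here is a single-point energy on those structures.

Unless something else is named, barriers are counted from the separated molecules and given in electronic energy, in the gas phase, at B3LYP-D3(BJ)/def2-SVP. Starting from the level that supplied the structures, the calculation gives a 7.2 kcal/mol barrier at B3LYP-D3(BJ)/def2-SVP in the gas phase, in electronic energy, above the separated molecules. The whole step carries a reaction energy of -90.8 kcal/mol at B3LYP-D3(BJ)/def2-SVP in the gas phase, in electronic energy, between the separate, relaxed molecules of the two sides.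

The next question concerns the basis set alone: what does the barrier read when only that is exchanged? The saddle point now stands at a 9.9 kcal/mol barrier at B3LYP-D3(BJ)/def2-TZVP//B3LYP-D3(BJ)/def2-SVP in the gas phase, in electronic energy, above the separated molecules. For the whole step, the single points give a reaction energy of -84.7 kcal/mol at B3LYP-D3(BJ)/def2-TZVP//B3LYP-D3(BJ)/def2-SVP in the gas phase, in electronic energy, between the separate, relaxed molecules of the two sides. With B3LYP-D3(BJ)/def2-SVP as the reference, B3LYP-D3(BJ)/def2-TZVP//B3LYP-D3(BJ)/def2-SVP gives a barrier, counted from the separated molecules, that is 2.7 kcal/mol higher, in electronic energy in the gas phase.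

Now comes a different functional with a basis set of its own. What does it give? The saddle point comes out with an 11.1 kcal/mol barrier at M06-2X/6-31G(d)//B3LYP-D3(BJ)/def2-SVP in the gas phase, in electronic energy, above the separated molecules. The step as a whole has a reaction energy of -98.7 kcal/mol at M06-2X/6-31G(d)//B3LYP-D3(BJ)/def2-SVP in the gas phase, in electronic energy, between the separate, relaxed molecules of the two sides. With B3LYP-D3(BJ)/def2-SVP as the reference, M06-2X/6-31G(d)//B3LYP-D3(BJ)/def2-SVP gives a barrier, counted from the separated molecules, that is 3.9 kcal/mol higher, in electronic energy in the gas phase.

One more functional remains, and it uses the basis set of the second level. Which numbers come with it? Here the saddle point has a 14.5 kcal/mol barrier at ωB97X-D/def2-TZVP//B3LYP-D3(BJ)/def2-SVP in the gas phase, in electronic energy, above the separated molecules. The whole step shows a reaction energy of -91.2 kcal/mol at ωB97X-D/def2-TZVP//B3LYP-D3(BJ)/def2-SVP in the gas phase, in electronic energy, between the separate, relaxed molecules of the two sides. With B3LYP-D3(BJ)/def2-SVP as the reference, ωB97X-D/def2-TZVP//B3LYP-D3(BJ)/def2-SVP gives a barrier, counted from the separated molecules, that is 7.3 kcal/mol higher, in electronic energy in the gas phase.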